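Which bonds have to be made and broken in `[CH2:1]=[O+:6][O-:8].c1csc([CH:4]=[CH2:9])c1>>c1csc([C@@H:4]2[CH2:1][O:6][O:8][CH2:9]2)c1`? Two bonds form, C1-C4 and O8-C9. C1-O6 drops to a single bond, and C4-C9 drops to a single bond. No pair of bonded atoms comes apart in this step: the atoms of each of those two pairs stay joined in the product.

The step drawn here, read from left to right, is a 1,3-dipolar cycloaddition of a carbonyl oxide to an alkene.

What is the first partner? `[CH2:1]=[O+:6][O-:8]` is a chain of three heavy atoms: C1, then O6, then O8. As drawn, C1 is double-bonded to O6 and O6 is single-bonded to O8. O6 bears a formal positive charge and O8 a formal negative charge, and the molecule as a whole is neutral. The two ends of the chain, C1 and O8, are the atoms that take up new partners. O6 gains no new neighbour.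

What is the second partner? `[CH2:9]=[CH:4]c1cccs1` is a thiophene ring with a vinyl group on it. The double bond of that group is C4-C9, and it is the part of this molecule that reacts. The thiophene ring appears unchanged on the right of the arrow.

What does each reacting atom bear? C1 carries two hydrogens and no other group. O8 carries nothing beyond its bond to O6. C9 is a methylene end with two hydrogens. C4 carries one hydrogen and the thiophene ring, and the ring carbon joined to C4 is itself bonded to the sulfur. Of the four carbon and oxygen ends that meet, C4 is thus the one atom with a group other than hydrogen on it.

How are the atoms linked in the product? In `c1csc([CH:4]2[CH2:1][O:6][O:8][CH2:9]2)c1` the new ring runs from C4 to C1, on to O6 and O8, then to C9 and back to C4. The product therefore holds a five-membered ring with two adjacent oxygens, and the thiophene ring hangs on one of its carbons. C4 is flanked by C1 and C9, and each of these two methylene carbons is bonded to one oxygen.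

At B3LYP-D3(BJ)/def2-SVP in the gas phase: electronic energies, counted from the complex of the two partners; a bond's progress is the share made of its change in Wiberg bond order between the path's two ends. The step has a barrier of 1.2 kcal/mol and a reaction energy of -56.0 kcal/mol. The saddle point in numbers: C1-C4 2.48 Å (bond order 0.20) and O8-C9 2.28 Å (bond order 0.23). At the saddle point the two forming bonds have come 18% of their way on the mean; its class, 97 steps computed alike, has a median of 21%, with eight of ten from 17% to 27%: this step lies at the lower edge of that span, within a point of its end. Up to a reaction energy of -52.6 kcal/mol, their median, these steps make up the more downhill half, with saddle points at a median of 20%; the other half at 25%: in this class the bonds have come less far at the saddle points of the more downhill steps; this step is of the more downhill half. Its class beside two others computed alike, in the order of their median reaction energies; each gives that median and the median of how far the bonds have come at the saddle points: this step's class, 97 steps: -52.6 kcal/mol, 21%; a 1,3-dipolar cycloaddition of a nitrone to a nitrile, 60 steps: -16.6 kcal/mol, 40%; a retro-Diels-Alder loss of an alkene from a bicyclooctadiene to an arene, 115 steps: -5.2 kcal/mol, 51%. On a next step of this step's class allow for 6 points to either side of the class's median: eight of ten or more of its steps lie within that; less far the more downhill that next step is.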